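Note to self, start from the groups around the reacting atoms in `FC(F)(F)c1ccc([N:1]=[N+:8]=[N-:5])cc1.CC[C:3]#[C:4]C>>CC[c:3]1[n:5][n:8][n:1](-c2ccc(C(F)(F)F)cc2)[c:4]1C`. As drawn, from left to right, this step is a 1,3-dipolar cycloaddition of an azide to an alkyne.

The azide carries a benzene ring on N1, and that ring has a trifluoromethyl group para to N1. Along the azide chain N1 is joined to N8 and N8 to N5. N8 has the formal plus charge and N5 the formal minus charge, and N5 is the bare end of the chain, with no group on it. The alkyne has five carbons: C3 carries an ethyl group, C4 carries a methyl group, and neither alkyne carbon has a hydrogen. The two alkyne ends differ, so the drawing fixes one orientation. N1 bonds to C4, the methyl end, and N5 bonds to C3, the ethyl end. Two bonds form, N1-C4 and N5-C3. At the saddle point the reacting atoms form a ring of five atoms. The drawn product is a triazole with no formal charges, in which C3-C4, N1-N8 and N8-N5 are all ring bonds. Its methyl group on C4 is the neighbour of the aryl-bearing N1, and its ethyl group on C3 is the neighbour of N5.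

The level is B3LYP-D3(BJ)/def2-SVP throughout, and the kind of energy is electronic; every barrier is taken from the separated molecules; the geometries are those optimised in the gas phase, and a solvent model enters by single-point energies on them. For this step the calculation gives a barrier of 14.3 kcal/mol in the gas phase and of 16.2 kcal/mol in a conductor-like polarizable continuum model of acetonitrile: a change of +1.9 kcal/mol. With 486 steps of this class counted, eight of ten shifts lie from +1.0 kcal/mol to +3.1 kcal/mol, around a median of +2.0 kcal/mol; this step belongs to those counted and lies within that span. When a further step of the class is taken up, the barrier in the conductor-like model of acetonitrile is estimated as the one in the gas phase plus 2.0 kcal/mol; the margin that goes with the estimate is 1.1 kcal/mol, the farthest that the span runs from its median; such a margin leaves the continuum model's own error aside; at 1.1 kcal/mol the margin is over half of the median's 2.0 kcal/mol: the rule says which way the barrier shifts rather than how far. Worked through for this step, 14.3 kcal/mol plus 2.0 kcal/mol equals 16.3 kcal/mol, beside 16.2 kcal/mol computed in the conductor-like model of acetonitrile, a distance of 0.1 kcal/mol, inside the margin; with nothing added the gap would be 1.9 kcal/mol.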